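Which bonds change in the step `C[C:5]1(OO)[O:6]C[CH:1](C)[O:8]1>>C[C:5](OO)=[O:8].C[CH:1]1C[O:6]1`, and what barrier does the calculation give for it?

The bonds change in a ring of four reacting atoms at the saddle point, running from C1 through O6, C5 and O8 and back to C1. The steps classed with this one are steps that start from one molecule, taken from two public data sets and computed anew; they share one pattern of bonds with it: a carbon-oxygen bond forms, two carbon-oxygen bonds break and a carbon-oxygen single bond becomes a double bond. Of a structure only the changing bonds, and which of them have an atom in common, decide on membership; 10 non-hydrogen atoms is the largest member's size.

The reactant, `C[CH:1]1C[O:6][C:5](C)(OO)[O:8]1`, is a saturated five-membered ring made up of C5, O6, a methylene carbon, C1 and O8. C5 stands between the two ring oxygens and also carries a methyl group and a hydroperoxy group, which gives it three bonds to oxygen and one to carbon. C1 is bound to O8, the ring methylene carbon, a methyl group and one hydrogen. O6 links C5 to the methylene carbon, and O8 links C5 to C1. C1 and O6 are therefore both attached to the methylene carbon. In the step, O6-C5 breaks and C1-O8 breaks, C1-O6 forms, and C5-O8 rises to a double bond. One molecule becomes two. The new ring is the three-membered ring of methyloxirane, `C[CH:1]1C[O:6]1`, where C1 now bears O6 in place of O8. The other product is peracetic acid, `C[C:5](=[O:8])OO`, where C5 now bears its methyl group, its hydroperoxy group and O8 as a carbonyl oxygen.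

Both barriers count from the minimum at the reactant end of the path, at B3LYP-D3(BJ)/def2-SVP, with geometries and harmonic frequencies of that level, as an ideal gas at 298.15 K and 1 atm; in this class one molecule passes through the saddle point. From electronic to Gibbs free energy a barrier adds three changes: zero-point energy, thermal enthalpy, and entropy times minus the temperature. A correction of -3.7 kcal/mol leads from this step's barrier of 70.8 kcal/mol in electronic energy to 67.1 kcal/mol in free energy. A lone molecule gives up neither its translation nor much of its rotation on the way up, so the entropy term stays small: -0.5 kcal/mol. Four in five of 110 counted steps of the class show a correction from -3.4 kcal/mol to -0.9 kcal/mol, median -2.1 kcal/mol; this step's correction lies under that range. On a further step of the class take 2.1 kcal/mol off the electronic barrier and keep a margin of 1.3 kcal/mol: that held in at least four of five counted steps. What the median correction gives here, 68.7 kcal/mol, misses the computed 67.1 kcal/mol by 1.6 kcal/mol: outside the margin.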